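The groups on the reacting atoms can be read off the drawing `C=[C:9]([C:2](N)=O)/[C:4](O)=[CH:8]\[NH2:6]>>N[CH:2]=O.[H]/[N:6]=[CH:8]/[C:4](O)=[C:9]=C`: the reactant is one open chain in which the amide carbon C2 sits on C9, and C9 also bears a terminal methylene group. Next to C9 stands C4, which bears a hydroxyl group and is double-bonded to C8; C8 bears one hydrogen and the amino nitrogen N6, and H6 is one of the two hydrogens on N6. In this step, as in every member of its class, a carbon-hydrogen bond forms, a carbon-carbon bond breaks, a hydrogen-nitrogen bond breaks, a carbon-carbon single bond becomes a double bond, a carbon-nitrogen single bond becomes a double bond and a carbon-carbon double bond becomes a single bond; the members are steps that start from one molecule, all from a public data set and recomputed here. For the class it counts which bonds change and which of them share an atom, nothing else in the molecule; no member has more than 9 non-hydrogen atoms. The bond C2-C9 breaks, which detaches the amide group from the chain, and H6 passes from N6 to C2: N6-H6 breaks and C2-H6 forms. In the same step N6-C8 rises to a double bond, C4-C8 drops to a single bond and C4-C9 rises to a double bond. At the saddle point the reacting atoms C2, C9, C4, C8, N6 and H6 form a ring of six atoms. Two molecules come out of the step. One is formamide, in which C2 now bears the former H6 in place of C9. The other is an allene in which C9 stands between two double bonds and N6, with one hydrogen left, is an imine nitrogen on C8. Gas phase, electronic energies, barriers from the minimum at the reactant end of the path; the geometries come from B3LYP-D3(BJ)/def2-SVP. 68.9 kcal/mol at B3LYP/def2-SVP, 68.7 kcal/mol at B3LYP-D3(BJ)/def2-SVP: this step's barrier moves by -0.2 kcal/mol between the two. The 30 steps of its class computed alike show -0.5 kcal/mol in the median for that change, eight of ten between -1.4 kcal/mol and 0.0 kcal/mol: this step lies inside that span. The class's median move is small, -0.5 kcal/mol, so it is the allowance that counts; for a next step computed alike expect the barrier at B3LYP-D3(BJ)/def2-SVP within 0.9 kcal/mol of its barrier at B3LYP/def2-SVP plus the class's median: in the class itself that held for eight of ten or more of the steps. With nothing added this step's barriers at B3LYP/def2-SVP and at B3LYP-D3(BJ)/def2-SVP lie 0.2 kcal/mol apart; once the median is added the distance is 0.3 kcal/mol (the sum: 68.4 kcal/mol): within the allowance; here the barrier at B3LYP/def2-SVP taken as it is lies nearer than the sum. This step belongs to the 30 steps counted.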